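`CN(C)[CH2:2][C@@H:8]1[CH2:1][CH2:3][C@H:6]([CH2:7][CH2:5]1)[NH:4]c1c2c(ccc(n2)-c2cc(c(O)c(Cl)c2)Cl)ncc1C#N`

We start with the rings on the board: a cyclohexane ring is tied through the amino nitrogen N4 to a pair of fused pyridine rings, and that fused pair carries, through a single bond, a phenol ring with chlorine on each side of its hydroxyl group.

`CN(C)[CH2:2][C@@H:8]1[CH2:1][CH2:3][C@H:6]([CH2:7][CH2:5]1)[NH:4]c1c2c(ccc(n2)-c2cc(c(O)c(Cl)c2)Cl)ncc1C#N`

The moving part is the cyclohexane ring itself, C8-C5-C7-C6-C3-C1, and we mark it in colour. No bond forms or breaks: this is a cyclohexane ring moving out of its chair. At one corner C8 carries C2, which bears the dimethylamino group, and at the opposite corner C6 carries N4. The chair is the one in which C2 on C8 is equatorial and N4 on C6 is equatorial. The energies and coordinates were produced by the neural network potential OrbMol v2.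

The forecaster saw the substituents at opposite corners of the ring, both equatorial and far apart, and judged the starting chair essentially free of strain. Leaving that chair meant forcing the ring torsions through near-eclipsing around a half-chair-like region, and the forecaster took that cost as mostly intrinsic to the ring, starting from the value for unsubstituted cyclohexane. The groups on C8 and C6 seemed to add little as long as the route kept both pseudo-equatorial, since a twist-boat could point them outward, clear of flagpole contact; but the forecaster was mistaken that both could stay pseudo-equatorial, as in a twist-boat either both of these trans groups are isoclinal or one is pseudo-axial. Only a small allowance went in for gauche and eclipsing contacts involving C2 and N4. The conjugation of N4 with the electron-poor fused rings looked uncoupled from the ring pucker. The arm on C8 could rotate out of any contact, and it could not reach across to the aromatic part for a useful attraction. The end point was therefore pictured as the parent twist-boat, with the barrier just under the parent value.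

Now we turn to the calculation, and we ask where the path leads. From the chair the ring goes over to a boat-like form. What does leaving the chair cost? The measure is gas-phase electronic energy, from the starting form. The ring makes a climb of 10.7 kcal/mol to the saddle point. The path was followed from a single starting conformer. How did the forecast do on the climb? For the barrier the forecast was 10.8 kcal/mol, 0.1 kcal/mol too high. And where does the path end? The end lies 7.7 kcal/mol above the start. On the end minus the start the forecaster named 6.0 kcal/mol, which is 1.7 kcal/mol too low. Beside those entries we write 3.0 kcal/mol for the reverse step. How does the pucker of the ring change along the way? The ring's puckering amplitude is 0.58 Å in the chair, 0.62 Å at the top of the barrier and 0.76 Å in the boat-like form. The potential mimics ωB97M-V in def2-TZVPD. Our board now holds the whole path for the ring atoms C8-C5-C7-C6-C3-C1. Other ways out of this chair, and the other chair, were not computed.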